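`CC(C)(C)[CH:1]=[N+:2]=[N-:4].C/[CH:8]=[CH:9]\C=O`

At the saddle point the reacting atoms form a ring of five, C1, N2, N4, C9 and C8, and the step that passes through it is drawn as `CC(C)(C)[CH:1]=[N+:2]=[N-:4].C/[CH:8]=[CH:9]\C=O>>CC(C)(C)[C@H:1]1[N:2]=[N:4][C@H:9](C=O)[C@@H:8]1C`. The step drawn here, read from left to right, is a 1,3-dipolar cycloaddition of a diazo compound to an alkene. In the diazo compound, C1 carries the tert-butyl group and one hydrogen and is joined to N2, which bears the formal positive charge, while the terminal N4 bears the formal negative charge. In the alkene, C8 carries the methyl group and C9 the formyl group. Two bonds form, C1-C8 and N4-C9, and the product is a ring of five atoms with no formal charges. C1-N2 drops to a single bond and C8-C9 drops to a single bond; N2-N4 is drawn double on both sides. The transition state is s-cis: the non-reacting carbonyl group on C9 has its oxygen on the same side of its bond to C9 as the double bond C8-C9.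

The saddle point and the minima on both sides were optimised at B3LYP-D3(BJ)/def2-SVP, and every other level here is a single point on those geometries. How high is the barrier at each level, and how far does the number differ from one level to the next? Energies are given in electronic energy at B3LYP-D3(BJ)/def2-SVP in the gas phase and a barrier is counted from the separated molecules, unless something else is named. The first single-point level differs from the geometry's own in its basis set alone. For this step, from B3LYP-D3(BJ)/def2-SVP to B3LYP-D3(BJ)/6-31G(d)//B3LYP-D3(BJ)/def2-SVP the barrier, counted from the separated molecules, falls by 1.5 kcal/mol; both barriers are in electronic energy in the gas phase. The next level differs in both parts of its name, method and basis set. On the same saddle point, from B3LYP-D3(BJ)/def2-SVP to ωB97X-D/def2-TZVP//B3LYP-D3(BJ)/def2-SVP the barrier, counted from the separated molecules, rises by 4.4 kcal/mol; both barriers are in electronic energy in the gas phase. Turning to the barriers themselves and starting from the geometry's own level, on the geometries optimised at B3LYP-D3(BJ)/def2-SVP, the saddle point's and those of the minima on both sides, the barrier in electronic energy above the separated molecules in the gas phase comes to 4.5 kcal/mol at B3LYP-D3(BJ)/def2-SVP, 3.0 kcal/mol at B3LYP-D3(BJ)/6-31G(d) and 8.9 kcal/mol at ωB97X-D/def2-TZVP.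

The two ends of the path also differ in energy. For the step as drawn, the calculation finds a reaction energy that comes to -30.0 kcal/mol between the separate, relaxed molecules of the two sides, in electronic energy at B3LYP-D3(BJ)/def2-SVP in the gas phase. Next comes a reaction energy that comes to -33.1 kcal/mol between the separate, relaxed molecules of the two sides, in electronic energy at B3LYP-D3(BJ)/6-31G(d)//B3LYP-D3(BJ)/def2-SVP in the gas phase. The last entry in this order of levels is a reaction energy that comes to -35.1 kcal/mol between the separate, relaxed molecules of the two sides, in electronic energy at ωB97X-D/def2-TZVP//B3LYP-D3(BJ)/def2-SVP in the gas phase.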